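Take the reaction as drawn and look first at the groups on and next to its reacting atoms: `C[CH2:9][OH:6].CC(C)(C)/[CH:5]=[N:1]/C>>C[CH:9]=[O:6].CC(C)(C)[CH2:5][NH:1]C`.

The step drawn here, read from left to right, is an uncatalysed transfer of two hydrogens from an alcohol to an imine.

What do you find on the alcohol, which is ethanol? Its carbon C9 carries a methyl group, the oxygen O6, the named hydrogen H9 and one unnamed hydrogen, and O6 carries H6. What about the imine? You see a double bond between C5 and N1, with a tert-butyl group and one hydrogen on C5 and a methyl group on N1. Now follow the two named hydrogens. Where does H9 go? It passes from C9 to C5: H9-C9 breaks and H9-C5 forms. And H6? It passes from O6 to N1: O6-H6 breaks and H6-N1 forms. C9-O6 rises to a double bond, and you can read acetaldehyde on the right-hand side. C5-N1 drops to a single bond, and you get an amine. In that amine, C5 is a methylene carbon between the tert-butyl group and N1, while N1 carries the former H6 and the methyl group.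

Barriers are heights above the separated molecules; no structure was relaxed in a solvent model: each such model acts on the gas-phase geometries as they are; one level serves throughout, B3LYP-D3(BJ)/def2-SVP, and the energies are electronic.

The barrier of this step is 18.6 kcal/mol in the gas phase, 19.7 kcal/mol in a conductor-like polarizable continuum model of acetonitrile: the change of medium shifts the barrier by +1.1 kcal/mol.

Looking at all 167 counted steps of this class, a median shift of +1.3 kcal/mol is found, and a span of +0.6 kcal/mol to +1.9 kcal/mol for eight of ten; this step, itself counted, lies within that span.

When a further step of the class is taken up, to get the barrier in the conductor-like model of acetonitrile, add 1.3 kcal/mol to the one in the gas phase, the margin being 0.7 kcal/mol, the span's greatest distance from the median; the margin takes up the spread of the shift: how near a continuum model comes to a real solvent is another matter; more than half of the median shift is margin here (0.7 kcal/mol of 1.3 kcal/mol): the direction carries to a further step, the size much less so.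

Worked through for this step, 18.6 kcal/mol plus 1.3 kcal/mol equals 19.9 kcal/mol; the calculation in the conductor-like model of acetonitrile gives 19.7 kcal/mol; the gap, 0.2 kcal/mol, lies inside the margin; had nothing been added, 1.1 kcal/mol would lie between the two. B3LYP-D3(BJ)/def2-SVP puts this step's gas-phase barrier too low: on the same geometries ωB97M-V/def2-TZVP gives 28.8 kcal/mol.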